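`Cl[c:9]1o[cH:2][cH:1][cH:3]1.C1CC1[CH:8]=[O:4]>>Cl[C@@:9]12O[C@@H:2]([CH:1]=[CH:3]1)[C@@H:8](C1CC1)[O:4]2`

`CO[c:9]1o[cH:2][cH:1][cH:3]1.C1CC1[CH:8]=[O:4]>>CO[C@:9]12O[C@H:2]([CH:1]=[CH:3]1)[C@H:8](C1CC1)[O:4]2`

Read from left to right, both reactions drawn here are of one class: each is a hetero-Diels-Alder reaction of a diene with a heterodienophile.

Both the chloro member and the methoxy member use the same aldehyde, with a cyclopropyl ring on the carbonyl carbon C8 and O4 as the carbonyl oxygen. Both also use a furan, a five-membered ring of four carbons and one oxygen. The furan supplies the diene, the carbon chain C9, C3, C1, C2, whose two ends, C9 and C2, are each bonded to the ring oxygen. Two bonds form, C2-C8 and C9-O4, and no bond breaks. C8-O4 drops to a single bond. C2-C1 and C3-C9 each drop to a single bond, and C1-C3 rises to a double bond. The one changed group sits on C9: a chlorine atom in the chloro member, a methoxy group joined through its oxygen in the methoxy member. That places it directly on a reacting atom, which takes on a new bond to O4. Each product is a bridged bicycle of seven ring atoms. C9 and C2 are the bridgeheads, linked by the furan oxygen, by the carbons of the new double bond, and by the O4 and C8 pair. C9 ends up carrying its group, the furan oxygen, O4 and C3, and the cyclopropyl ring stays on C8.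

Two barriers that lie 1.0 kcal/mol or less apart count as too close to call; the zero of both barriers is the separated molecules; the energies at both levels rest on the geometries optimised at B3LYP-D3(BJ)/def2-SVP; all barriers here are electronic energies in the gas phase. At M06-2X/def2-TZVP the calculation gives 28.8 kcal/mol for the chloro member and 20.4 kcal/mol for the methoxy member, a gap of 8.4 kcal/mol with the methoxy member as the lower. The chloro member comes to a barrier of 26.9 kcal/mol at ωB97M-V/def2-TZVP, the methoxy member to one of 18.2 kcal/mol: the methoxy member has the lower barrier, by 8.7 kcal/mol. The change from M06-2X/def2-TZVP to ωB97M-V/def2-TZVP moves the chloro member's barrier by -1.9 kcal/mol and the methoxy member's by -2.2 kcal/mol; the methoxy member's barrier less the chloro member's makes a gap of -8.4 kcal/mol before the change and of -8.7 kcal/mol after, a move of 0.3 kcal/mol. Over 527 counted pairs, made of 530 reactions of this class, by size, the median move is 0.5 kcal/mol for a barrier and 0.2 kcal/mol for a gap, and eight gaps of ten move by 0.4 kcal/mol or less; the order that is called at M06-2X/def2-TZVP, in 379 pairs, stands at ωB97M-V/def2-TZVP in 361, is turned round in none and is too close to call in 18; this pair is among those counted. Turning to a further pair of the class, the gap at M06-2X/def2-TZVP carries over to ωB97M-V/def2-TZVP as it is, within 0.4 kcal/mol in eight cases of ten; against a gap's 0.2 kcal/mol, a barrier's own median move is 0.5 kcal/mol: twice as much or more; these numbers leave aside how near either level comes to the truth. This pair's own move of the gap, 0.3 kcal/mol, lies within the 0.4 kcal/mol that covers eight cases of ten; and the order stands: the lower barrier is the methoxy member's at M06-2X/def2-TZVP and at ωB97M-V/def2-TZVP.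

How often such an estimate holds was counted on some computed cases of the class; for further cases it may hold less often.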